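`O=[C:4]=[C:2](c1ccoc1)/[CH:5]=[CH:8]\[CH:6]=[CH2:7]`

The bonds to change run from C4 round to C7, and all of them can be read off the labelled reaction: `O=[C:4]=[C:2](c1ccoc1)/[CH:5]=[CH:8]\[CH:6]=[CH2:7]>>O=[C:4]1[CH2:7][CH:6]=[CH:8][CH:5]=[C:2]1c1ccoc1`.

The step drawn here, read from left to right, is a six-electron ring closure of a dienylketene to a cyclohexa-2,4-dienone.

The reactant is an open chain of six carbons, in the order C4, C2, C5, C8, C6 and C7, with an oxygen on C4. C4 is the central carbon of the ketene: it is double-bonded to the oxygen and to C2, and it carries no hydrogen. C2 is the other ketene carbon. It has no hydrogen either, and it bears two carbon substituents: a furan ring, attached through a ring carbon that is not next to the ring oxygen, and the diene chain at C5. That chain holds two double bonds, C5-C8 and C6-C7, joined by the single bond C8-C6. C5, C8 and C6 each carry one hydrogen, and C7 is a methylene end with two. Across the C5-C8 double bond, C2 and C6 are drawn cis.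

One bond forms: C4-C7 joins the central ketene carbon to the methylene end. C2-C5 rises to a double bond, and C8-C6 rises to a double bond. C4-C2, C5-C8 and C6-C7 each drop to a single bond. No hydrogen moves, and the furan ring is drawn the same on both sides.

The product, `O=[C:4]1[CH2:7][CH:6]=[CH:8][CH:5]=[C:2]1c1ccoc1`, has a new six-membered carbon ring: C4 is now a ring ketone carbon, C7 a ring methylene, and C2 bears the furan ring.

Counted from the reactant at its lowest located minimum: electronic energies, gas phase, geometries from B3LYP-D3(BJ)/def2-SVP throughout. At M06-2X/def2-TZVP this step's barrier is 12.5 kcal/mol, at ωB97M-V/def2-TZVP 12.0 kcal/mol: a move by -0.5 kcal/mol. Among the 66 steps of its class computed alike the median move is -0.7 kcal/mol; between -1.1 kcal/mol and -0.5 kcal/mol lie eight of ten: this step lies at the upper edge of that span. The barrier at M06-2X/def2-TZVP with the class's median added came within 0.4 kcal/mol of the barrier at ωB97M-V/def2-TZVP in eight of ten or more of these steps: allow for as much on a next step of the class. On this step itself 12.5 kcal/mol with the median added gives 11.8 kcal/mol, 0.2 kcal/mol from the 12.0 kcal/mol at ωB97M-V/def2-TZVP: within that allowance; with nothing added the two barriers lie 0.5 kcal/mol apart; this step is itself among the 66 steps counted.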